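Take the reaction as drawn, `C=[C:1]([O:4]N)[CH:7]=[C:9](C)C>>C=[C:1]=[CH:7][C:9](C)(C)[O:4]N`, and read off the reacting atoms: C1 carries a methylene group and O4, C9 carries two methyl groups, and C7 between them carries one hydrogen. Sorted by what happens to the bonds, this step stands with steps that start from one molecule, from two public data sets, recomputed at one level, in which likewise a carbon-oxygen bond forms, a carbon-oxygen bond breaks, a carbon-carbon single bond becomes a double bond and a carbon-carbon double bond becomes a single bond. For the class it counts which bonds change and which of them share an atom, nothing else in the molecule; no member has more than 10 non-hydrogen atoms.

What is the reactant, then? You have a chain of four carbons with two double bonds, one between the methylene carbon and C1, the other between C7 and C9. And what does O4 hold? It is bonded to C1 on one side and, on the other, to the nitrogen of an amino group. Now, which bonds change? C1-O4 breaks and C9-O4 forms, in the same step, and you can see that the oxygen with its amino group has changed carbons. C9-C7 drops to a single bond, and C1-C7 rises to a double bond. What shape do the reacting atoms take at the saddle point? O4, C1, C7 and C9 form a ring of four atoms there. And what is new in the product? C1 has double bonds to both of its carbon neighbours and bears no oxygen, while C9 bears O4 beside its two methyl groups.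

The two barriers are taken from the minimum at the reactant end of the path; one level serves throughout, B3LYP-D3(BJ)/def2-SVP in the gas phase, for geometries and harmonic frequencies too; in this class one molecule passes through the saddle point. At absolute zero the vibrations still hold energy, the zero-point energy; its change up to the saddle point corrects the electronic barrier. The electronic barrier of this step, 64.0 kcal/mol, becomes 60.9 kcal/mol with zero-point energy: the correction amounts to -3.1 kcal/mol. 284 steps counted for the class: a median correction of -2.5 kcal/mol, four in five between -3.2 kcal/mol and -1.6 kcal/mol; this step's correction lies inside that range. With 2.5 kcal/mol taken off, the electronic barrier met the barrier with zero-point energy within 0.9 kcal/mol in at least four of five counted steps; the same serves for a further step of the class. Here: 61.5 kcal/mol with the median correction, 60.9 kcal/mol by the calculation: 0.6 kcal/mol apart, inside the margin.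

How often such an estimate holds was counted on some computed cases of the class; for further cases it may hold less often.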